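`Fc1cc(F)cc(-c2cc[n:9]cc2)c1.[CH2:2]1[O:1][O:8]1`

What stands at the reacting atoms? N9 is the ring nitrogen of a pyridine, and the ring carbon across from it carries a phenyl ring with two fluorine atoms. O1 and O8 are bonded to each other and to C2, a methylene carbon, in a three-membered ring. The reaction as drawn is `Fc1cc(F)cc(-c2cc[n:9]cc2)c1.[CH2:2]1[O:1][O:8]1>>Fc1cc(F)cc(-c2cc[n+:9]([O-:1])cc2)c1.[CH2:2]=[O:8]`.

As drawn, from left to right, this step is an oxidation of a pyridine at nitrogen to its N-oxide by a dioxirane.

Which bonds must change? The N9-O1 bond forms, O1-O8 and O1-C2 break, and O8-C2 rises to a double bond. The second product is formaldehyde.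

What should the structures lead one to expect? The forecaster judged the pyridine nitrogen a good but not strong nucleophile toward a peroxide oxygen. It reasoned that a dioxirane with two hydrogens on carbon should be a strongly electrophilic partner. The forecaster argued that the two fluorines should make the aryl group net withdrawing and raise the barrier against plain pyridine. For the overall energy, the forecaster reasoned that losing the weak oxygen-oxygen bond and gaining the carbon-oxygen pi bond should drive the transfer. It argued that the dative bond of the N-oxide would offset part of that gain. The transfer was expected to be clearly downhill.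

How high is the barrier? What follows is electronic energy at ωB97M-V/def2-TZVP on geometries from B3LYP-D3(BJ)/def2-SVP in the gas phase, with each barrier counted from the separated molecules, wherever nothing else is named. The calculation gives a 21.4 kcal/mol barrier at ωB97M-V/def2-TZVP//B3LYP-D3(BJ)/def2-SVP in the gas phase, in electronic energy, above the separated molecules. For the height of this saddle point, the blind forecast of 11.0 kcal/mol for the barrier in electronic energy above the separated molecules at ωB97M-V/def2-TZVP//B3LYP-D3(BJ)/def2-SVP in the gas phase turned out 10.4 kcal/mol too low.

How much does that figure depend on the level of theory? Across the levels, the barrier in electronic energy above the separated molecules in the gas phase, always with the saddle point and the minima on both sides as optimised at B3LYP-D3(BJ)/def2-SVP, comes to 10.7 kcal/mol at B3LYP-D3(BJ)/def2-SVP, 13.9 kcal/mol at B3LYP/6-31G(d), 24.9 kcal/mol at M06-2X/def2-TZVP and 21.4 kcal/mol at ωB97M-V/def2-TZVP. Two shifts start from the level of the geometries. In electronic energy in the gas phase, the change from B3LYP-D3(BJ)/def2-SVP to B3LYP/6-31G(d)//B3LYP-D3(BJ)/def2-SVP raises the barrier, counted from the separated molecules, by 3.2 kcal/mol. In electronic energy in the gas phase, the change from B3LYP-D3(BJ)/def2-SVP to M06-2X/def2-TZVP//B3LYP-D3(BJ)/def2-SVP raises the barrier, counted from the separated molecules, by 14.2 kcal/mol.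

Where does the step lead? The path ends with a -29.8 kcal/mol reaction energy at ωB97M-V/def2-TZVP//B3LYP-D3(BJ)/def2-SVP in the gas phase, in electronic energy, between the minima at the two ends of the path. The geometry's own level has a -37.1 kcal/mol reaction energy at B3LYP-D3(BJ)/def2-SVP in the gas phase, in electronic energy, between the minima at the two ends of the path. The separated molecules show a -27.0 kcal/mol reaction energy at ωB97M-V/def2-TZVP//B3LYP-D3(BJ)/def2-SVP in the gas phase, in electronic energy, between the separate, relaxed molecules of the two sides. The blind forecast of -33.0 kcal/mol for the reaction energy in electronic energy between the separate, relaxed molecules of the two sides at ωB97M-V/def2-TZVP//B3LYP-D3(BJ)/def2-SVP in the gas phase turned out 6.0 kcal/mol too low.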